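What barrier and what transition state belong to the step `[H]/[N:6]=[C:7](\C)C=C.[H]/[N:1]=[CH:3]/[NH2:4]>>[H]/[N:4]=[CH:3]/[NH:1][C:7](C)(C=C)[NH2:6]`?

The forecaster thought at first sight that N1 would attack C7 and that H4 would pass from N4 to N6 in the same event. The atoms divide between the two molecules: partner A is `[H]/[N:1]=[CH:3]/[NH2:4]`, which bears N1, C3, N4 and H4, and partner B is `[H]/[N:6]=[C:7](\C)C=C`, which bears N6 and C7. N1 is the doubly bonded nitrogen of partner A, N4 is the amino nitrogen that carries H4, and C3 joins the two. C7 is doubly bonded to N6 and carries a methyl group and a vinyl group. C7-N1 and N6-H4 are the new bonds, and N4-H4 breaks.

The forecaster reasoned that N1 should be the stronger nucleophile of the two nitrogens in partner A. It expected N6 to turn basic as it became pyramidal. The forecaster argued that C7, N1, C3, N4, H4 and N6 would form a six-membered array and carry the whole change in one organised transition state. It thought that partner A would serve as its own proton shuttle. The forecaster judged that the methyl and vinyl groups on C7 would work against the addition. It reasoned that conjugation of the vinyl group with the carbon-nitrogen double bond would stabilise partner B and would be lost in the product. The forecaster concluded that the step should be close to thermoneutral or slightly uphill, and it reasoned from this to its figure for the barrier. The forecaster expected the forming carbon-nitrogen bond to be stretched well beyond its final length at the transition state. It expected the breaking bond to nitrogen to be elongated only moderately. The forecaster thought that the proton would move late relative to the approach of the heavy atoms. It reasoned from near-thermoneutral energetics and partial bond formation that the transition state should be central.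

Now the calculation. The path runs in one stage, and the saddle point has a single imaginary frequency of 1295i cm-1.

The lengths come next. Along the path the new carbon-nitrogen bond ends at a C7-N1 distance of 1.49 Å at the product end of the path, and the optimised saddle point has a C7-N1 distance of 2.08 Å at the transition state. The forecast of 1.85 Å for C7-N1 is 0.23 Å shorter than the calculated value. The bond that breaks starts at an N4-H4 distance of 1.03 Å at the reactant end of the path and stands at an N4-H4 distance of 1.33 Å at the transition state. The forecast of 1.22 Å for N4-H4 is 0.11 Å shorter than the calculated value. On the receiving nitrogen the calculation shows an N6-H4 distance of 1.25 Å and an N6-H4 distance of 1.02 Å at the product end of the path.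

To ask how far each bond has come, one needs the measure: charges are IAO charges and bond orders are Wiberg bond orders in the IAO basis, at B3LYP-D3(BJ)/def2-SVP. The saddle point carries a C7-N1 bond order of 0.34 at the transition state, an N4-H4 bond order of 0.42 and an N6-H4 bond order of 0.48. Within the ring, C7-N1 stands at 37% of its change in bond order, and N4-H4 stands at 52% of its change in bond order. On the receiving side, N6-H4 stands at 51% of its change in bond order. By this measure the proton transfer is ahead of C7-N1 formation, not behind it as the forecaster had guessed. N4-H4 and N6-H4 are about equally far along at the transition state, and along the path N4-H4 and N6-H4 change together. The three forming and breaking bonds have made 47% of their change in bond order on average at the transition state, with a synchronicity of 0.90 at the transition state. The blind forecast that the transition state would be central holds: the saddle point is central.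

The motion across the saddle point divides as well: of the stretching of the three forming and breaking bonds in the imaginary mode, N4-H4 makes up 53%. The receiving side has its own share: of the stretching of the three forming and breaking bonds in the imaginary mode, N6-H4 makes up 47%.

Then the charges. Partner A has taken up 0.05 e of charge at the transition state, and partner B has given up 0.05 e of charge at the transition state. At the attacking nitrogen the calculation has a charge of -0.56 e on N1 at the reactant end of the path and a charge of -0.50 e on N1 at the transition state.

Now the energies: barriers are counted from the separated molecules; unless something else is named they are given in electronic energy, in the gas phase, at ωB97M-V/def2-TZVP//B3LYP-D3(BJ)/def2-SVP. Distortion of the two molecules comes in here: the electronic distortion energy of partner A at B3LYP-D3(BJ)/def2-SVP in the gas phase, 35.6 kcal/mol, is larger than that of partner B, 10.5 kcal/mol. The 35.6 kcal/mol of electronic energy to distort partner A, the 10.5 kcal/mol of electronic energy to distort partner B and the electronic interaction energy of -34.6 kcal/mol between them add up to the barrier of 11.5 kcal/mol in electronic energy above the separated molecules at B3LYP-D3(BJ)/def2-SVP in the gas phase. For the step as a whole the calculation arrives at an 18.9 kcal/mol barrier in electronic energy above the separated molecules at ωB97M-V/def2-TZVP//B3LYP-D3(BJ)/def2-SVP in the gas phase. The blind forecast of 25.0 kcal/mol for the barrier in electronic energy above the separated molecules at ωB97M-V/def2-TZVP//B3LYP-D3(BJ)/def2-SVP in the gas phase lies 6.1 kcal/mol over the calculated value.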